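`O=c1o[cH:7][cH:1][cH:6][cH:3]1.C1CC1[CH:4]=[CH2:8]>>O=C1O[C@@H:7]2[CH:1]=[CH:6][C@H:3]1[C@@H:4](C1CC1)[CH2:8]2`

`O=c1o[cH:7][cH:1][cH:6][cH:3]1.NC(=O)[CH:4]=[CH2:8]>>NC(=O)[C@@H:4]1[C@H:3]2C(=O)O[C@H:7]([CH:1]=[CH:6]2)[CH2:8]1`

The pair shown is made of two reactions of a single class: each time, from left to right as drawn, a Diels-Alder reaction of a 2-pyrone with an alkene.

Same in both members: the left-hand side is two molecules, the pyrone with ring carbons C7, C1, C6 and C3, plus an alkene whose double bond is C4-C8. The right-hand side is one molecule, a bridged bicycle. Two bonds form: C3-C4 is a new bond, and C7-C8 is a new bond. No bond is gone outright. C1-C7 drops to a single bond, C3-C6 drops to a single bond, C4-C8 drops to a single bond, and C6-C1 rises to a double bond. C3 and C7 end up as the bridgeheads, linked by three bridges: the carbonyl carbon with the ring oxygen, then C1 with C6, then C4 with C8.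

The one group that changes is the substituent on C4: a cyclopropyl group in the cyclopropyl member, a carbamoyl group in the carbamoyl member. On the left-hand side it sits on the alkene carbon C4, an atom whose bonds change, and C8 is the methylene end. On the right-hand side it is still on C4, now a ring carbon, so it sits on one end of the new bond C3-C4 and next to C8, an end of the new bond C7-C8.

Which member has the lower, that is the more negative, reaction energy is said only for differences above 1.0 kcal/mol; the same structures, optimised at B3LYP-D3(BJ)/def2-SVP, are used for both kinds of energy, and the harmonic frequencies come from that level; a reaction energy is, for both members, the difference between the separate, relaxed molecules of the two sides, left-hand side subtracted from right-hand side; the reaction energies compared come from the single level B3LYP-D3(BJ)/def2-SVP, for the gas phase; each free energy is that of ideal gases at 1 atm and 298.15 K; two molecules end as one in both reactions: translation and rotation are given up for vibration, a loss of entropy that the free energy counts and the electronic energy does not.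

Taken in electronic energy, the reaction energy is -25.6 kcal/mol in the cyclopropyl member's case and -26.6 kcal/mol in the carbamoyl member's; the two differ by 1.0 kcal/mol: too close to call.

In free energy the cyclopropyl member shows a reaction energy of -7.0 kcal/mol, the carbamoyl member one of -8.2 kcal/mol; the difference comes to 1.2 kcal/mol, and the lower value belongs to the carbamoyl member.

On paper, the carbamoyl member's reaction forwards and the cyclopropyl member's backwards add up to an exchange, whose energy is the carbamoyl member's reaction energy less the cyclopropyl member's.

As the kind of energy changes, the cyclopropyl member's reaction energy shifts by +18.6 kcal/mol, the carbamoyl member's by +18.4 kcal/mol; that takes the difference from -1.0 kcal/mol to -1.2 kcal/mol: a change of 0.2 kcal/mol.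

From 125 reactions of this class 178 pairs were formed and counted: the median shift of a reaction energy is 18.7 kcal/mol in size, the median change of a difference 0.3 kcal/mol; eight in ten differences change by 0.7 kcal/mol or less; a lower member is named in electronic energy in 124 pairs; in free energy that member stays lower in 109, gives way in none, and the call is too close in 15; the pairs counted for the class include this pair.

Given a further pair from this class, no correction is applied: the difference in electronic energy is taken over in free energy, and eight times out of ten that misses by 0.7 kcal/mol or less; the ranking is kept in 109 of 124 ranked pairs; one reaction energy alone shifts by 18.7 kcal/mol in the median, at least double the 0.3 kcal/mol of a difference; the 0.7 kcal/mol reflects how the differences scatter, not how accurate the harmonic treatment is.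

This pair's own difference changes by 0.2 kcal/mol between the two settings, within the rule's 0.7 kcal/mol; and a ranking is possible in free energy (the carbamoyl member lower) but not in electronic energy.

How often such an estimate holds was counted on some computed cases of the class; for further cases it may hold less often.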